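The left-hand reactant, `Fc1ccccc1[C:9]#[N+:2][S-:4]`, carries a phenyl ring on C9, with a fluorine atom on the ring carbon next to the point of attachment. C9 is triple-bonded to N2, which bears a formal positive charge, and N2 is bonded to S4, which bears a formal negative charge. The other reactant, `CC(=O)[C:1]#[CH:5]`, is a terminal alkyne: C5 carries a hydrogen atom, and C1 carries an acetyl group through the carbonyl carbon. The product is drawn as `CC(=O)[c:1]1[s:4][n:2][c:9](-c2ccccc2F)[cH:5]1`, a five-membered ring that holds one sulfur atom and one nitrogen atom.

As drawn, from left to right, this step is a 1,3-dipolar cycloaddition of a nitrile sulfide to an alkyne.

Two bonds form. C9-C5 joins the carbon bearing the fluorophenyl ring to the terminal alkyne carbon, and S4-C1 joins the sulfur atom to the alkyne carbon bearing the acetyl group. C9-N2, a triple bond in the reactant, is a ring bond in the product, and the same holds for the alkyne bond C5-C1. The formal charges on N2 and S4 are absent from the product. In the ring as drawn, the acetyl group stands on C1, beside S4, and the fluorophenyl ring stands on C9, beside N2. C5 lies between C9 and C1 and is the one ring carbon that bears a hydrogen atom.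

The barriers told here are electronic energies, all at B3LYP-D3(BJ)/def2-SVP; the geometries are those optimised in the gas phase, and a solvent model enters by single-point energies on them; each barrier stands above the separated molecules. From the gas phase to a conductor-like polarizable continuum model of toluene this step's barrier goes from 3.2 kcal/mol to 4.2 kcal/mol; the shift with the change of medium is +1.0 kcal/mol. Among the steps counted for the class, 413 in all, the same change of medium shifts the barrier by +1.3 kcal/mol in the median, and by +1.0 kcal/mol to +2.0 kcal/mol in eight of ten; this step, itself counted, lies at the lower edge of that span. Where a further step of this class comes in, its barrier in the gas phase plus 1.3 kcal/mol stands for the one in the conductor-like model of toluene; the margin on that is 0.7 kcal/mol, the span's greatest distance from the median; such a margin leaves the continuum model's own error aside; more than half of the median shift is margin here (0.7 kcal/mol of 1.3 kcal/mol): the direction carries to a further step, the size much less so. This step's barrier by the rule is 3.2 kcal/mol plus 1.3 kcal/mol, which is 4.5 kcal/mol; computed in the conductor-like model of toluene, the barrier is 4.2 kcal/mol; the two lie 0.3 kcal/mol apart, inside the margin; had nothing been added, 1.0 kcal/mol would lie between the two.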